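The question is what the step `Br[C:5]([CH:8]=[CH2:3])=[CH2:7].C[C:4](C=O)=[CH2:1]>>C[C@:4]1(C=O)[CH2:3][CH:8]=[C:5](Br)[CH2:7][CH2:1]1` costs and what its transition state looks like.

The forecaster reasoned that the two new bonds would be very unequal at the transition state. As drawn, from left to right, this step is a Diels-Alder reaction. Partner A is `[CH2:3]=[CH:8][C:5](=[CH2:7])Br`, which bears C3, C5, C7 and C8, and partner B is `[CH2:1]=[C:4](C)C=O`, which bears C1 and C4. The drawn structures give the bookkeeping. Two bonds form, C3-C4 and C7-C1, and a ring of six carbon atoms closes. C8-C5 rises to a double bond, C3-C8 drops to a single bond, C5-C7 drops to a single bond and C4-C1 drops to a single bond. The bromine stays on C5. The methyl group and the formyl group stay on C4, which ends up as a quaternary carbon in the ring, while C1 starts as a methylene end.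

The forecaster reasoned that the bond to C4 would lag, with a methyl group and the formyl group both on that carbon. It judged that C7-C1 would form first and would be much shorter at the transition state. The forecaster argued that forming a quaternary carbon against a methyl group would be costly. It reasoned that the bromine would offer only weak activation. It assumed that the joining of two molecules would lose much entropy. The forecaster inferred a figure for the barrier in free energy from these three costs. The forecaster concluded that the transition state would lie on the early side, with the lagging bond still long and the four-carbon unit barely distorted.

The answer begins at the saddle point. The reacting atoms form a ring of six atoms there, and the shape is endo, with the formyl group as the reference group for endo and with its carbonyl turned s-cis to the reacting C4-C1 double bond. The optimised structure has a C3-C4 distance of 2.67 Å at the transition state. The forecast of 2.55 Å for C3-C4 came out 0.12 Å too short, which counts as a hit. The other forming bond comes in with a C7-C1 distance of 2.05 Å. The forecast of 2.08 Å for C7-C1 came out 0.03 Å too long, which counts as a hit. At the end of the path the ring holds a C3-C4 distance of 1.56 Å at the product end of the path and a C7-C1 distance of 1.54 Å.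

How far each bond has come is the next question. For that, by bond order is meant the Wiberg bond order in the IAO basis, by charge the IAO charge, at B3LYP-D3(BJ)/def2-SVP. The saddle point has C3-C4 with a bond order of 0.18 at the transition state and C7-C1 with a bond order of 0.46. The framework of partner A appears with C8-C5 with a bond order of 1.30, C3-C8 with a bond order of 1.62 and C5-C7 with a bond order of 1.44. Partner B contributes C4-C1 with a bond order of 1.43. C3-C4 has made 18% of its change in bond order, and C7-C1 has made 46% of its change in bond order. The two forming bonds have made 32% of their change in bond order on average. The blind forecast that the transition state would be early holds: the saddle point is early. On the course of the path, the path has a single stage, and along the path C7-C1 changes before C3-C4. One number for the pair is a synchronicity of 0.57 at the transition state.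

Charge also passes between the molecules on the way to this point. Partner A has given up 0.10 e of charge at the transition state, and partner B has taken up 0.10 e of charge at the transition state. For the frontier orbitals of the separated partners, the gap from the HOMO of partner A to the LUMO of partner B at B3LYP-D3(BJ)/def2-SVP, 4.9 eV, is smaller than the gap from the HOMO of partner B to the LUMO of partner A at B3LYP-D3(BJ)/def2-SVP, 5.8 eV.

What remains is the cost of the step. What follows is free energy (harmonic, 1 atm) at ωB97M-V/def2-TZVP on geometries from B3LYP-D3(BJ)/def2-SVP in the gas phase, with each barrier counted from the separated molecules, wherever nothing else is named. The saddle point can be split into what each partner pays and what the pair gets back: the 15.9 kcal/mol of electronic energy to distort partner A, the 12.1 kcal/mol of electronic energy to distort partner B and the electronic interaction energy of -15.9 kcal/mol between them add up to the barrier of 12.1 kcal/mol in electronic energy above the separated molecules at B3LYP-D3(BJ)/def2-SVP in the gas phase. At this level, the four-carbon unit of partner A is more distorted than the forecaster expected. Over the whole step the calculation has a -25.8 kcal/mol reaction energy in free energy (harmonic, 1 atm) between the separate, relaxed molecules of the two sides at ωB97M-V/def2-TZVP//B3LYP-D3(BJ)/def2-SVP in the gas phase. For the climb itself, with the saddle point and the minima on both sides kept as optimised at B3LYP-D3(BJ)/def2-SVP, the barrier in free energy (harmonic, 1 atm) above the separated molecules in the gas phase comes to 26.7 kcal/mol at B3LYP-D3(BJ)/def2-SVP, 26.1 kcal/mol at B3LYP-D3(BJ)/6-31G(d), 25.2 kcal/mol at PBE0-D3(BJ)/def2-SVP, 27.9 kcal/mol at PBE0-D3(BJ)/def2-TZVP and 34.3 kcal/mol at ωB97M-V/def2-TZVP. The blind forecast of 30.5 kcal/mol for the barrier in free energy (harmonic, 1 atm) above the separated molecules at ωB97M-V/def2-TZVP//B3LYP-D3(BJ)/def2-SVP in the gas phase came out 3.8 kcal/mol too low.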